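A carbon group hopping across one atom: that was what the forecaster thought on seeing the two structures. I start from the same drawings. The reactant is `[H]/N=[CH:7]/[CH:6](C)[C:8](C)=[C:9]=C`. The product is `[H]/N=[CH:7]/[C:9](=C)/[C:8](C)=[CH:6]/C`. I read off what moves. C7 is the imine carbon. In the reactant it is bonded to C6, a saturated carbon that also bears a methyl group. C6 is bonded to C8, and C8 is part of the allene, next to C9. In the product C7 is bonded to C9. So C9-C7 forms and C7-C6 breaks. C8-C6 rises to a double bond. C9-C8 drops to a single bond. The reacting atoms C6, C7, C8 and C9 make a ring of four atoms at the transition state. I commit to that and move on.

Now the forecast. The forecaster reasoned that only C8 separates the two termini, so the step should be a shift of a carbon group across an allyl-type fragment. It reasoned that such a shift would be poorly allowed as a concerted event. It expected a stretched saddle point with radical character on C6 and on C7. The forecaster argued that the imine group could spread an odd electron onto nitrogen, and that the methyl group on C6 would steady that carbon. In the forecaster's view C9 should accept the migrating carbon readily, since a cumulated system would become a conjugated one. The forecaster concluded that these features would take something off the cost, but that the step would still not be cheap. It expected both partial bonds to be long, with the breaking one the longer of the two. The forecaster thought that the release of energy would pull the saddle point toward the reactant side, while the need to loosen the old bond would keep it central.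

I turn to the calculation, geometry first. I begin with the old bond. The optimised reactant has C7-C6 at 1.51 Å at the reactant end of the path. At the saddle point I find C7-C6 at 1.88 Å at the transition state. For this breaking bond, the forecast of 2.15 Å for C7-C6 was 0.27 Å too long. Next the new bond. The saddle point shows C9-C7 at 1.85 Å, and the path ends with C9-C7 at 1.48 Å at the product end of the path. The blind forecast of 2.10 Å for C9-C7 at the transition state was 0.25 Å too long.

How do these two bonds move? The saddle point carries a single imaginary frequency of 798i cm-1. Within that mode, C9-C7 makes up 50% of the stretching of the two forming and breaking bonds in the imaginary mode, and C7-C6 makes up 50% of the stretching of the two forming and breaking bonds in the imaginary mode. On the course of the step, the path runs in one stage, and along the path C7-C6 and C9-C7 change together.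

How far has the bonding changed at the top? A word on terms: by bond order is meant the Wiberg bond order in the IAO basis, by charge the IAO charge, at B3LYP-D3(BJ)/def2-SVP. The computed structure has C9-C7 with a bond order of 0.48 at the transition state and C7-C6 with a bond order of 0.48. The two flanking bonds come out as C8-C6 with a bond order of 1.15 and C9-C8 with a bond order of 1.22. In terms of progress, the two forming and breaking bonds have made 48% of their change in bond order on average. I also note a synchronicity of 0.92 at the transition state. Concerning the place of the saddle point on the path, the blind forecast that the transition state would be central holds: the saddle point is central.

Energy is what remains. The convention comes before anything else: what follows is electronic energy at ωB97M-V/def2-TZVP on geometries from B3LYP-D3(BJ)/def2-SVP in the gas phase wherever nothing else is named, with each barrier counted from the minimum at the reactant end of the path. From end to end the step has a reaction energy in electronic energy between the minima at the two ends of the path at ωB97M-V/def2-TZVP//B3LYP-D3(BJ)/def2-SVP in the gas phase that comes to -12.5 kcal/mol. The climb to the four-atom ring comes out as a barrier of 73.7 kcal/mol in electronic energy above the minimum at the reactant end of the path at ωB97M-V/def2-TZVP//B3LYP-D3(BJ)/def2-SVP in the gas phase. On that height, the blind forecast of 38.0 kcal/mol for the barrier in electronic energy above the minimum at the reactant end of the path at ωB97M-V/def2-TZVP//B3LYP-D3(BJ)/def2-SVP in the gas phase was 35.7 kcal/mol too low.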